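`[H]/[N:3]=[CH:2]/OC.C[CH2:7][CH:5](C)[NH2:4]`

The ring of six reacting atoms at the saddle point, C2, N3, H4, N4, C5 and C7, is where the bonds change in this step: `[H]/[N:3]=[CH:2]/OC.C[CH2:7][CH:5](C)[NH2:4]>>[H]/[N:4]=[CH:5]/C.CO[CH:2]([NH2:3])[CH2:7]C`. In this step, as in every member of its class, a carbon-carbon bond forms, a hydrogen-nitrogen bond forms, a carbon-carbon bond breaks, a hydrogen-nitrogen bond breaks, a carbon-nitrogen single bond becomes a double bond and a carbon-nitrogen double bond becomes a single bond; the members are steps that start from two molecules, all from a public data set and recomputed here. Of a structure only the changing bonds, and which of them have an atom in common, decide on membership; 10 non-hydrogen atoms is the largest member's size.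

One molecule is methyl formimidate: C2 carries a methoxy group and one hydrogen and is double-bonded to N3, which carries one hydrogen. The other is a primary amine on a four-carbon chain: C5 carries a methyl group, one hydrogen, the amino nitrogen N4 and the methylene carbon C7, and C7 in turn carries a methyl group. N4 carries two hydrogens, and H4 is the one that takes part in the ring.

C5-C7 breaks, and C7 with its methyl group, an ethyl group as a whole, ends up on C2, where C7-C2 forms. N4-H4 breaks, and H4 ends up on N3, where H4-N3 forms. C5-N4 rises to a double bond and C2-N3 drops to a single bond. New on one side is an imine, with a methyl group and one hydrogen on C5 and one hydrogen on N4. New on the other is a carbon C2 bearing the methoxy group, one hydrogen, the ethyl group and an amino group built on N3.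

In this class two molecules meet at the saddle point; level, geometries and harmonic frequencies: B3LYP-D3(BJ)/def2-SVP; ideal gases, 298.15 K, 1 atm each; barriers count from the separated molecules. A Gibbs free energy of activation adds to the electronic barrier the changes in zero-point energy, thermal enthalpy and, times minus the temperature, entropy. For this step the calculation gives 75.8 kcal/mol in electronic energy and 83.9 kcal/mol in free energy: its correction is +8.1 kcal/mol. Taken alone the entropy term amounts to +11.8 kcal/mol; joining two freely moving molecules into one unit at the saddle point trades translation and rotation for vibration. Counted over 91 of the class's steps, the correction has a median of +10.5 kcal/mol; the middle four fifths reach from +8.4 kcal/mol to +11.7 kcal/mol; the step told here lies under that range. With 10.5 kcal/mol added, the electronic barrier met the barrier in free energy within 2.1 kcal/mol in at least four of five counted steps; the same serves for a further step of the class. Here: 75.8 kcal/mol plus 10.5 kcal/mol makes 86.3 kcal/mol, against 83.9 kcal/mol computed: 2.4 kcal/mol apart, outside the margin.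

How often such an estimate holds was counted on some computed cases of the class; for further cases it may hold less often.

On the same geometries the more reliable ωB97M-V/def2-TZVP gives this step an electronic barrier of 88.2 kcal/mol.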